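`N#CC[N:9]=[N+:6]=[N-:7].CO[C:3](C)=[CH2:1]>>CO[C@:3]1(C)[N:9](CC#N)[N:6]=[N:7][CH2:1]1` Among the three nitrogen atoms of the azide group and the two carbon atoms of the alkene, whose charge changes most on the way to the transition state? The first molecule, `N#CC[N:9]=[N+:6]=[N-:7]`, is an azide whose inner nitrogen is bonded to a cyanomethyl group. The second, `CO[C:3](C)=[CH2:1]`, is an alkene with a methylene end and an inner carbon that bears a methyl and a methoxy group. The product, `CO[C@:3]1(C)[N:9](CC#N)[N:6]=[N:7][CH2:1]1`, is a ring of five atoms. Two bonds form, N9-C3 and N7-C1. For the starting point of the computed path, at the reactant end of the path the two partners lie side by side in one complex.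

The IAO charges on the labelled atoms, at B3LYP-D3(BJ)/def2-SVP, in e, each at the reactant end of the path, at the transition state and at the product end: N9 -0.29, -0.29, -0.13; N6 0.34, 0.15, -0.03; N7 -0.16, -0.16, -0.18; C3 0.22, 0.28, 0.29; C1 -0.40, -0.35, -0.19. N6 is the central nitrogen of the azide, drawn with a formal positive charge between N9 and N7, and among the labelled atoms N6 has become more negative by 0.19 e on the way to the transition state, more than any other. Of the whole shift in charge on the labelled atoms the larger part lies after the transition state.

Bond by bond, the Wiberg order (IAO basis, at B3LYP-D3(BJ)/def2-SVP) at the reactant end of the path, the transition state, the product end: N9-C3 0.00, 0.20, 0.93; N7-C1 0.00, 0.43, 1.00; N9-N6 1.51, 1.38, 1.13; C3-C1 1.82, 1.43, 0.96; N6-N7 2.33, 2.04, 1.81. N7 is the terminal nitrogen of the azide and C1 the methylene carbon of the alkene, whereas N9 bears the cyanomethyl group and C3 the methoxy and methyl groups; among the bonds that form or break the one furthest along at the transition state is N7-C1, which forms, at 43% of its change in bond order; the one least far along is N9-C3, which forms, at 22%. The synchronicity at the transition state is 0.67: it is counted only over the bonds that form or break (N9-C3 and N7-C1), not over those that only change their order, and 1 would mean that all of them have gone through the same share of their change in bond order. N6 makes no new bond and keeps its two nitrogen neighbours in the ring. Reactant end of the path, transition state, product end: in that order, the sum of the Wiberg orders of the changing bonds that end at one atom: N6 (N9-N6 and N6-N7): 3.84, 3.42, 2.94, the transition state's neither the lowest nor the highest of the three by as much as 0.10. With the reacting atoms of azide and alkene joined in a ring of five atoms at the transition state, the calculation finds a barrier of 18.1 kcal/mol in electronic energy above the separated molecules at ωB97M-V/def2-TZVP//B3LYP-D3(BJ)/def2-SVP in the gas phase.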